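`O[C@H:8]1[C@H]2C[O:4][C@H:3]21`

Notes to self on a pair of ring openings. What stays the same: both reactants have an oxygen-containing ring fused to a cyclopropane, and the same four named atoms do the work. C3 sits next to O4, carries H3, and is bonded to C8 in the small ring. Between reactant and product, C8-C3 breaks, C3-H3 breaks, and C8-H3 forms. The product keeps the oxygen ring, with C3 drawn as a carbanion beside a positively charged O4, and C8 is now a side-chain carbon. The hydroxy member is `O[C@H:8]1[C@H]2C[O:4][C@H:3]21>>O[CH2:8][C@H]1C[O+:4]=[C-:3]1` and the methyl member is `C[C@H:8]1[C@H]2C[O:4][C@H:3]21>>C[CH2:8][C@H]1C[O+:4]=[C-:3]1`.

What changes: only the group on C8, hydroxy in `O[C@H:8]1[C@H]2C[O:4][C@@H:3]12` and methyl in `C[C@H:8]1[C@H]2C[O:4][C@@H:3]12`. That is directly on a reacting atom, the one that receives H3 and gives up its bond to C3. Questions to carry along: how high is each barrier? How far has each bond come at each saddle point? Where does H3 sit between C3 and C8?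

Conventions for the energies: barriers are counted from the reactant as the data set optimised it; unless something else is named they are given in electronic energy, in the gas phase, at ωB97X-D3/def2-TZVP. The energies at ωB97X-D3/def2-TZVP are those of the data set of Grambow, Pattanaik and Green; the set checked for each saddle point that the motion of the imaginary mode fits the bonds that change and reports no path followed down from any of them; bond orders, charges and any energy named at B3LYP-D3(BJ)/def2-SVP are ours, on the data set's geometries. For the barriers, the calculation finds that from the methyl member to the hydroxy member the barrier in electronic energy at ωB97X-D3/def2-TZVP in the gas phase (above the reactant as the data set optimised it) goes up by 2.0 kcal/mol, from 55.1 kcal/mol to 57.1 kcal/mol.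

Now the saddle points. In both, C3, H3 and C8 form a three-membered ring, and O4-C3 lies outside it. A note on definitions: the bond orders are of Wiberg's kind, in the IAO basis, at B3LYP-D3(BJ)/def2-SVP on the data set's geometries. The group stands on C8. The bond to ask about next is C8-H3. On its share, the share of its change in bond order that C8-H3 has made at the transition state of the hydroxy member, 45%, is larger than that at the transition state of the methyl member, 39%. On its length, C8-H3 at the transition state of the methyl member, 1.35 Å, is longer than that bond at the transition state of the hydroxy member, 1.31 Å.

The other bond to the same hydrogen is C3-H3. Here the share of its change in bond order that C3-H3 has made at the transition state of the methyl member, 42%, is smaller than that at the transition state of the hydroxy member, 48%, and C3-H3 at the transition state of the methyl member, 1.29 Å, is shorter than that bond at the transition state of the hydroxy member, 1.33 Å.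

Where does H3 sit within each member? In the hydroxy case, C8-H3 at the transition state of the hydroxy member, 1.31 Å, and C3-H3, 1.33 Å, are about the same. In the methyl case, C8-H3 at the transition state of the methyl member, 1.35 Å, is longer than C3-H3, 1.29 Å.

Then the ring bond at C8. For its share, C8-C3 stands at 52% of its change in bond order at the transition state of the hydroxy member, while C8-C3 stands at 47% of its change in bond order at the transition state of the methyl member. In length, C8-C3 at the transition state of the methyl member, 1.89 Å, and that bond at the transition state of the hydroxy member, 1.91 Å, are about the same.

On the position of the saddle point: the transition state is central in both members.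

Finally the product side, computed for both: the reaction energy in electronic energy at ωB97X-D3/def2-TZVP in the gas phase (between the two sides as the data set optimised them) for the methyl member, 28.2 kcal/mol, and that for the hydroxy member, 28.3 kcal/mol, are about the same.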